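`CC(C)/[CH:1]=[S+:2]/[O-:5].CC[C:7](C)=[CH2:3]>>CC[C@@:7]1(C)[O:5][S:2][C@H:1](C(C)C)[CH2:3]1`

`CC(C)/[CH:1]=[S+:2]/[O-:5].C[C:7](c1ncco1)=[CH2:3]>>CC(C)[C@H:1]1[S:2][O:5][C@:7](C)(c2ncco2)[CH2:3]1`

The pair shown is made of two reactions of a single class: from left to right as drawn, a 1,3-dipolar cycloaddition of a sulfine (a thiocarbonyl oxide) to an alkene each time.

Single change between the two drawings: the group on C7, ethyl in the ethyl member, oxazol-2-yl in the oxazol-2-yl member. Left-hand side of each reaction: two separate molecules. One is the sulfine, with C1 carrying an isopropyl group and a double bond to S2, and S2 carrying O5, drawn with a plus charge on S2 and a minus charge on O5. The other is the alkene, a methylene end C3 double-bonded to C7, which also holds a methyl group. Right-hand side: one molecule, a five-membered ring running C1, S2, O5, C7, C3 and back to C1. The bond changes are the same for both members. New on the right are C1-C3 and O5-C7. C1-S2 drops to a single bond, C3-C7 drops to a single bond, and the two formal charges are gone. The changed group sits directly on C7, an atom whose bonds change, on each side: an alkene carbon on the left, on the right a ring carbon bonded to O5 and C3. The ethyl group is attached through its methylene carbon, the oxazol-2-yl group through the ring carbon between its nitrogen and its oxygen.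

Both reaction energies are defined alike: the difference between the separate, relaxed molecules of the two sides, with the left-hand side subtracted; which member has the lower, that is the more negative, reaction energy is said only for differences above 1.0 kcal/mol; the structures of reactants and products were optimised once, at B3LYP-D3(BJ)/def2-SVP, and their harmonic frequencies come from that level too; the four reaction energies are computed at B3LYP-D3(BJ)/def2-SVP for the gas phase; each free energy is that of ideal gases at 1 atm and 298.15 K; both reactions join two molecules into one; the entropy lost with the free motion of two molecules enters only the free energy, with a plus sign.

In electronic energy, -47.0 kcal/mol is computed as the reaction energy of the ethyl member, -42.6 kcal/mol as that of the oxazol-2-yl member: a difference of 4.4 kcal/mol, and the ethyl member lies lower.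

For the reaction energy in free energy the calculation returns -28.5 kcal/mol for the ethyl member and -24.4 kcal/mol for the oxazol-2-yl member, so that the ethyl member lies 4.1 kcal/mol lower.

The difference, the oxazol-2-yl member's reaction energy less the ethyl member's, is what a formal exchange would cost or give: the oxazol-2-yl member's reaction forwards together with the ethyl member's backwards.

Between electronic energy and free energy the shifts in reaction energy are +18.5 kcal/mol for the ethyl member, +18.2 kcal/mol for the oxazol-2-yl member; the difference was +4.4 kcal/mol and becomes +4.1 kcal/mol: a change of 0.3 kcal/mol.

From 376 reactions of this class 480 pairs were formed and counted: this change of the kind of energy shifts a reaction energy by 18.6 kcal/mol and the difference within a pair by 0.5 kcal/mol, median sizes; in eight pairs out of ten the difference changes by at most 1.0 kcal/mol; of 374 pairs with a lower member in electronic energy, that member is still the lower in free energy in 337, the other one in none, and the call is too close in 37; that count includes this pair.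

In the case of one more pair from this class, take the difference in free energy to be its value in electronic energy: within 1.0 kcal/mol of that value eight times out of ten; the ranking is kept in 337 of 374 ranked pairs; single reaction energies are shifted at least twice as much, 18.6 kcal/mol against 0.5 kcal/mol in the median; the counts compare one setting with the other and give no verdict on the harmonic treatment.

The rule, applied to this pair, misses by 0.3 kcal/mol, within the 1.0 kcal/mol allowed; the ranking is the same both times: the ethyl member lies lower in electronic energy and in free energy.

How often such an estimate holds was counted on some computed cases of the class; for further cases it may hold less often.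

The def2-SVP basis is too small for the bonds of oxidised sulfur. On the same geometries the more reliable ωB97M-V/def2-TZVP gives electronic reaction energies of -38.7 kcal/mol for the ethyl member and -35.8 kcal/mol for the oxazol-2-yl member.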